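Student: How high is the barrier of this step, when one saddle point can be quoted as several numbers?

Tutor: Start with the drawing: `c1ccc([C:2]#[N+:8][S-:9])cc1.c1cncc([C:7]#[CH:6])c1>>c1ccc(-[c:2]2[n:8][s:9][c:7](-c3cccnc3)[cH:6]2)cc1`. C2 carries a phenyl group and is joined to N8, and N8 is joined to S9. N8 bears a formal positive charge and S9 a formal negative one. On the other partner, C7 carries a pyridyl group, while C6 is the terminal alkyne carbon and bears one hydrogen. Two new bonds form, C2-C6 and S9-C7. The product holds a five-membered ring with one nitrogen and one sulfur in it.

As drawn, from left to right, this step is a 1,3-dipolar cycloaddition of a nitrile sulfide to an alkyne.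

The forecaster reasoned that the phenyl group on C2 would stabilise the dipole a little and raise the barrier slightly. It expected the pyridyl group on C7 to lower the empty orbital of the alkyne and activate it. The forecaster argued that weak nitrogen-sulfur bonding should make the dipole react readily. The forecaster pictured two pi bonds traded for two new sigma bonds and a conjugated ring, and it expected a downhill step.

Now for the energies: unless something else is named, barriers are counted from the separated molecules and given in electronic energy, in the gas phase, at ωB97M-V/def2-TZVP//B3LYP-D3(BJ)/def2-SVP. The climb to the saddle point is a barrier that comes to 11.4 kcal/mol in electronic energy above the separated molecules at ωB97M-V/def2-TZVP//B3LYP-D3(BJ)/def2-SVP in the gas phase. The blind forecast of 13.0 kcal/mol for the barrier in electronic energy above the separated molecules at ωB97M-V/def2-TZVP//B3LYP-D3(BJ)/def2-SVP in the gas phase lies 1.6 kcal/mol over the calculated value and counts as a hit.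

Next, go through the kinds of energy. Zero-point energy comes in with a barrier that comes to 11.6 kcal/mol in electronic energy with zero-point energy above the separated molecules at ωB97M-V/def2-TZVP//B3LYP-D3(BJ)/def2-SVP in the gas phase. Enthalpy brings a barrier that comes to 11.6 kcal/mol in enthalpy above the separated molecules at ωB97M-V/def2-TZVP//B3LYP-D3(BJ)/def2-SVP in the gas phase. Harmonic free energy brings a barrier that comes to 22.6 kcal/mol in free energy (harmonic, 1 atm) above the separated molecules at ωB97M-V/def2-TZVP//B3LYP-D3(BJ)/def2-SVP in the gas phase.

The treatment of low modes after Grimme places each vibration's entropy between that of a harmonic oscillator and that of a free rotor, the softer vibration lying closer to the rotor, while zero-point energy and enthalpy stay harmonic. With that treatment the saddle point stands at a barrier that comes to 24.4 kcal/mol in free energy (low modes after Grimme, 1 atm) above the separated molecules at ωB97M-V/def2-TZVP//B3LYP-D3(BJ)/def2-SVP in the gas phase.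

A change of standard state, in the harmonic treatment, gives a barrier that comes to 20.7 kcal/mol in free energy (harmonic, 1 M) above the separated molecules at ωB97M-V/def2-TZVP//B3LYP-D3(BJ)/def2-SVP in the gas phase. With the low modes after Grimme again, the same change gives a barrier that comes to 22.5 kcal/mol in free energy (low modes after Grimme, 1 M) above the separated molecules at ωB97M-V/def2-TZVP//B3LYP-D3(BJ)/def2-SVP in the gas phase.

Now keep the geometries and vary the level. The barrier in electronic energy above the separated molecules in the gas phase, always with the saddle point and the minima on both sides as optimised at B3LYP-D3(BJ)/def2-SVP, comes to 6.5 kcal/mol at B3LYP-D3(BJ)/def2-SVP, 12.3 kcal/mol at M06-2X/6-311+G(d,p), 6.1 kcal/mol at PBE0-D3(BJ)/def2-SVP, 8.1 kcal/mol at PBE0-D3(BJ)/def2-TZVP and 11.4 kcal/mol at ωB97M-V/def2-TZVP. Against the geometry's own level, going from B3LYP-D3(BJ)/def2-SVP to PBE0-D3(BJ)/def2-SVP//B3LYP-D3(BJ)/def2-SVP, in electronic energy in the gas phase, moves the barrier, counted from the separated molecules, by 0.4 kcal/mol: the two values count as about the same. In the same comparison, going from B3LYP-D3(BJ)/def2-SVP to PBE0-D3(BJ)/def2-TZVP//B3LYP-D3(BJ)/def2-SVP, in electronic energy in the gas phase, raises the barrier, counted from the separated molecules, by 1.6 kcal/mol. Closing this comparison, going from B3LYP-D3(BJ)/def2-SVP to M06-2X/6-311+G(d,p)//B3LYP-D3(BJ)/def2-SVP, in electronic energy in the gas phase, raises the barrier, counted from the separated molecules, by 5.8 kcal/mol.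

The medium is the final variation. The barrier, counted from the separated molecules, rises by 1.3 kcal/mol on the way from the gas phase into a conductor-like polarizable continuum model of toluene, at B3LYP-D3(BJ)/def2-SVP, in electronic energy. The barrier, counted from the separated molecules, rises by 2.2 kcal/mol on the way from the gas phase into the SMD (solvation model based on density) continuum model of toluene, at B3LYP-D3(BJ)/def2-SVP, in electronic energy. The other solvent comes next: the barrier, counted from the separated molecules, rises by 2.5 kcal/mol on the way from the gas phase into a conductor-like polarizable continuum model of acetonitrile, at B3LYP-D3(BJ)/def2-SVP, in electronic energy. The barrier, counted from the separated molecules, rises by 2.7 kcal/mol on the way from the gas phase into the SMD (solvation model based on density) continuum model of acetonitrile, at B3LYP-D3(BJ)/def2-SVP, in electronic energy.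

Where does the step lead? The two ends of the path show a reaction energy of -69.8 kcal/mol in electronic energy between the minima at the two ends of the path at B3LYP-D3(BJ)/def2-SVP in the gas phase. The same minima also show a reaction energy of -77.5 kcal/mol in electronic energy between the minima at the two ends of the path at ωB97M-V/def2-TZVP//B3LYP-D3(BJ)/def2-SVP in the gas phase. The separate molecules show a reaction energy of -86.0 kcal/mol in electronic energy between the separate, relaxed molecules of the two sides at ωB97M-V/def2-TZVP//B3LYP-D3(BJ)/def2-SVP in the gas phase. The blind forecast of -72.0 kcal/mol for the reaction energy in electronic energy between the separate, relaxed molecules of the two sides at ωB97M-V/def2-TZVP//B3LYP-D3(BJ)/def2-SVP in the gas phase lies 14.0 kcal/mol over the calculated value.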